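What do the two drawn reactants share, and where do they part? In `C=[CH:6][C:7](=O)/[CH:3]=[CH:5]\O` the carbon C6 of a vinyl group is bonded to the carbonyl carbon C7; C7 is bonded to C3, and C3 is double-bonded to C5, which bears the hydroxyl group. The product `C=[CH:6][CH:5](O)[CH:3]=[C:7]=O` has C6 on C5. Between the two drawings C5-C6 forms and C7-C6 breaks, C5-C3 drops to a single bond and C7-C3 rises to a double bond. The four reacting atoms make a ring of four at the saddle point. The second reactant, `C=[C:6](C)[C:7](=O)/[CH:3]=[CH:5]\O`, carries a methyl group on C6 where the other carries hydrogen. The varied group sits on the one atom that takes part in both the forming and the breaking bond.

What would one make of that methyl group from the structures alone? The forecaster reasoned that C6 would carry some negative character at the saddle point, and it thought that a methyl group there should not help. It also expected the methyl group to have too little room on a carbon held by two partial bonds. The forecaster argued that the methyl group would stabilise the reactant somewhat more than the transition state. It judged each effect to be small and expected the hydrogen member to react with the lower barrier.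

What has to be fixed ahead of any energy? The convention: unless something else is named, an energy here is an electronic energy at B3LYP-D3/TZVP in the gas phase, and a barrier is counted from the reactant as the data set optimised it on its own. The energies are the RGD1 data set's own, at B3LYP-D3/TZVP; the set assigned each saddle point to its reaction with a trained classifier and reports no path followed from any of them at a DFT level; bond orders and charges are ours, at B3LYP-D3(BJ)/def2-SVP on the data set's geometries. On which member stands where: the blind forecast that the hydrogen member would have the lower barrier does not hold: the barrier in electronic energy at B3LYP-D3/TZVP in the gas phase (above the reactant as the data set optimised it on its own) for the hydrogen member, 77.0 kcal/mol, is higher than that for the methyl member, 75.4 kcal/mol. The calculation gives the difference directly: the barrier in electronic energy at B3LYP-D3/TZVP in the gas phase (above the reactant as the data set optimised it on its own) of the methyl member lies 1.6 kcal/mol below that of the hydrogen member. On the size of the gap: the blind forecast of 1.5 kcal/mol for the gap by which the hydrogen member would lie below the other, both barriers taken in electronic energy at B3LYP-D3/TZVP in the gas phase (above the reactant as the data set optimised it on its own), came out 3.1 kcal/mol too large.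

What do the two saddle points look like? A definition comes in here: by bond order is meant the Wiberg bond order in the IAO basis, by charge the IAO charge, at B3LYP-D3(BJ)/def2-SVP on the data set's geometries. The methyl group stands on C6, and the charge there is the thing to ask about: the charge on C6 at the transition state of the hydrogen member, -0.22 e, is more negative than that at the transition state of the methyl member, -0.05 e. For the carbon that gives C6 up, the charge on C7 at the transition state of the hydrogen member, 0.35 e, and that at the transition state of the methyl member, 0.35 e, are about the same. For the carbon that receives it, the charge on C5 at the transition state of the hydrogen member, 0.21 e, and that at the transition state of the methyl member, 0.21 e, are about the same.

How far has each bond to C6 changed? For the forming bond the calculation gives that the share of its change in bond order that C5-C6 has made at the transition state of the hydrogen member, 46%, and the share of its change in bond order that C6-C5 has made at the transition state of the methyl member, 45%, are about the same. For the breaking bond, the share of its change in bond order that C7-C6 has made at the transition state of the hydrogen member, 39%, and that at the transition state of the methyl member, 38%, are about the same. On the position of the saddle point: the transition state is central in both members.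

What remains is the product side, where the reaction energy in electronic energy at B3LYP-D3/TZVP in the gas phase (between the molecules of the two sides, each as the data set optimised it on its own) for the hydrogen member, 21.8 kcal/mol, and that for the methyl member, 21.4 kcal/mol, are about the same.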